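`CCOC(=O)/[CH:7]=[CH:9]/[C:1](C)(C)[O:5][C:8]#[N:4]`

Let us start with what is on the board. Two methyl groups sit on C1, which also holds O5, the ester group sits on C7 at the other end of the alkene, and O5 carries the cyano group, with C8 triple-bonded to N4. Here is the step as we draw it: `CCOC(=O)/[CH:7]=[CH:9]/[C:1](C)(C)[O:5][C:8]#[N:4]>>CCOC(=O)[C@@H:7]([CH:9]=[C:1](C)C)[N:4]=[C:8]=[O:5]`. As drawn, from left to right, this step is a [3,3]-sigmatropic rearrangement of an allylic cyanate or thiocyanate to an isocyanate or isothiocyanate. We see that N4-C7 forms and O5-C1 breaks in the same step. C9-C7 drops to a single bond, C1-C9 and O5-C8 rise to double bonds, and N4-C8 drops from a triple to a double bond. The calculation has the reacting atoms in a ring of six atoms at the transition state, with the ester carbonyl group s-cis to the reacting C9-C7 double bond.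

So what would one expect from these structures? Several features should lower the barrier. The forecaster reasoned that the tertiary bond O5-C1 would already be weak and that positive character at C1 would be well stabilized. It thought that the ester group would withdraw electron density from C7 and make that carbon a good acceptor for the cyanate nitrogen, but this premise is mistaken, since a conjugated ester makes the far carbon, C9, the electrophilic end of the alkene. The forecaster expected the s-cis arrangement to cost a small extra price through eclipsing. For the overall energy change, the forecaster reasoned that an isocyanate would be much more stable than a cyanate. The new trisubstituted alkene at C9-C1 should help as well. The lost conjugation between the ester group and the alkene should work against this. The forecaster concluded that the step would run downhill.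

Now we need numbers. For the energies, the level is ωB97M-V/def2-TZVP//B3LYP-D3(BJ)/def2-SVP in the gas phase, the energies are given in electronic energy and a barrier is counted from the reactant at its lowest located minimum, unless something else is named. We ask first how high the saddle point stands. The calculation puts it at a barrier of 18.6 kcal/mol above the reactant at its lowest located minimum, in electronic energy at ωB97M-V/def2-TZVP//B3LYP-D3(BJ)/def2-SVP in the gas phase. As for that height, the blind forecast of 21.0 kcal/mol for the barrier in electronic energy above the reactant at its lowest located minimum at ωB97M-V/def2-TZVP//B3LYP-D3(BJ)/def2-SVP in the gas phase turned out 2.4 kcal/mol too high.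

From where else can we count? The path itself starts at a minimum of its own. That start gives a barrier of 17.9 kcal/mol above the minimum at the reactant end of the path, in electronic energy at ωB97M-V/def2-TZVP//B3LYP-D3(BJ)/def2-SVP in the gas phase.

Next we hold the structures still and change the method. Keeping the structures of the saddle point and of the minima on both sides as B3LYP-D3(BJ)/def2-SVP gave them, the barrier in electronic energy above the reactant at its lowest located minimum in the gas phase is 11.9 kcal/mol at B3LYP-D3(BJ)/def2-SVP, 21.1 kcal/mol at M06-2X/6-311+G(d,p), 15.7 kcal/mol at PBE0-D3(BJ)/def2-SVP and 18.6 kcal/mol at ωB97M-V/def2-TZVP. Two of these we can set against the method that built the structures. With B3LYP-D3(BJ)/def2-SVP as the reference, M06-2X/6-311+G(d,p)//B3LYP-D3(BJ)/def2-SVP gives a barrier, counted from the reactant at its lowest located minimum, that is 9.2 kcal/mol higher, in electronic energy in the gas phase. With B3LYP-D3(BJ)/def2-SVP as the reference, PBE0-D3(BJ)/def2-SVP//B3LYP-D3(BJ)/def2-SVP gives a barrier, counted from the reactant at its lowest located minimum, that is 3.8 kcal/mol higher, in electronic energy in the gas phase.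

Last comes the surrounding medium, with two continuum models for each of two solvents. Going from the gas phase to a conductor-like polarizable continuum model of acetonitrile at B3LYP-D3(BJ)/def2-SVP, in electronic energy, lowers the barrier, counted from the reactant at its lowest located minimum, by 2.0 kcal/mol. Going from the gas phase to the SMD (solvation model based on density) continuum model of acetonitrile at B3LYP-D3(BJ)/def2-SVP, in electronic energy, lowers the barrier, counted from the reactant at its lowest located minimum, by 2.6 kcal/mol. The second solvent comes next. Going from the gas phase to a conductor-like polarizable continuum model of toluene at B3LYP-D3(BJ)/def2-SVP, in electronic energy, moves the barrier, counted from the reactant at its lowest located minimum, by 0.9 kcal/mol: the two values count as about the same. Going from the gas phase to the SMD (solvation model based on density) continuum model of toluene at B3LYP-D3(BJ)/def2-SVP, in electronic energy, lowers the barrier, counted from the reactant at its lowest located minimum, by 1.2 kcal/mol.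

Where does the step lead? The step shows a reaction energy that comes to -21.9 kcal/mol between the minima at the two ends of the path, in electronic energy at ωB97M-V/def2-TZVP//B3LYP-D3(BJ)/def2-SVP in the gas phase. It also shows a reaction energy that comes to -26.5 kcal/mol between the minima at the two ends of the path, in electronic energy at B3LYP-D3(BJ)/def2-SVP in the gas phase. It ends with a reaction energy that comes to -21.5 kcal/mol between the reactant and the product, each at its lowest located minimum, in electronic energy at ωB97M-V/def2-TZVP//B3LYP-D3(BJ)/def2-SVP in the gas phase. The blind forecast of -24.0 kcal/mol for the reaction energy in electronic energy between the reactant and the product, each at its lowest located minimum at ωB97M-V/def2-TZVP//B3LYP-D3(BJ)/def2-SVP in the gas phase turned out 2.5 kcal/mol too low.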